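`CC(=O)[c:13]1[cH:4][cH:5][cH:12][c:1]([O:7][CH2:3][CH:10]=[CH2:6])[cH:9]1`

A: Two bonds carry the step. C9-C6 forms, and O7-C3 breaks. The reactant is `CC(=O)[c:13]1[cH:4][cH:5][cH:12][c:1]([O:7][CH2:3][CH:10]=[CH2:6])[cH:9]1`, an allyl ether on a benzene ring that also bears an acetyl group at C13.
B: Where does the allyl chain end up?
A: On C9, the ring carbon between C1 and C13. The chain turns end for end: it leaves O7 by C3 and is attached through C6. The product is `CC(=O)[C:13]1=[CH:4][CH:5]=[CH:12][C:1](=[O:7])[C@H:9]1[CH2:6][CH:10]=[CH2:3]`.
B: And the rest of the framework, as drawn?
A: C1-O7 rises to a double bond, a ketone in the ring. C3-C10 rises to a double bond, while C10-C6 drops to a single bond. C9 now has four single bonds and is a stereocentre.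
B: Six atoms take part: O7, C3, C10, C6, C9, C1. What shape do they take at the saddle point?
A: A chair.
B: How high is the barrier, and how is it counted?
A: The convention comes ahead of any number: what follows is electronic energy at B3LYP-D3(BJ)/def2-SVP in the gas phase wherever nothing else is named, with each barrier counted from the reactant at its lowest located minimum.
B: Then the level of the geometry itself.
A: For the climb to the chair saddle point the calculation finds a barrier in electronic energy above the reactant at its lowest located minimum at B3LYP-D3(BJ)/def2-SVP in the gas phase that comes to 33.3 kcal/mol.
B: And across the whole step?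
A: Reactant and product are separated by a 10.7 kcal/mol reaction energy in electronic energy between the separate, relaxed molecules of the two sides at B3LYP-D3(BJ)/def2-SVP in the gas phase.
B: What does a single point with the dispersion term left out give?
A: Then the result is a barrier in electronic energy above the reactant at its lowest located minimum at B3LYP/def2-SVP//B3LYP-D3(BJ)/def2-SVP in the gas phase that comes to 36.9 kcal/mol. As for the shift, in electronic energy in the gas phase, the change from B3LYP-D3(BJ)/def2-SVP to B3LYP/def2-SVP//B3LYP-D3(BJ)/def2-SVP raises the barrier, counted from the reactant at its lowest located minimum, by 3.6 kcal/mol.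
B: Its reaction energy?
A: There the computed value is a 13.1 kcal/mol reaction energy in electronic energy between the separate, relaxed molecules of the two sides at B3LYP/def2-SVP//B3LYP-D3(BJ)/def2-SVP in the gas phase.
B: Now the remaining level, with another functional and another basis set.
A: Its single points yield a barrier in electronic energy above the reactant at its lowest located minimum at PBE0-D3(BJ)/def2-TZVP//B3LYP-D3(BJ)/def2-SVP in the gas phase that comes to 34.6 kcal/mol, beside a 10.1 kcal/mol reaction energy in electronic energy between the separate, relaxed molecules of the two sides at PBE0-D3(BJ)/def2-TZVP//B3LYP-D3(BJ)/def2-SVP in the gas phase.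
B: And the shift against the level of the geometry?
A: In electronic energy in the gas phase, the change from B3LYP-D3(BJ)/def2-SVP to PBE0-D3(BJ)/def2-TZVP//B3LYP-D3(BJ)/def2-SVP raises the barrier, counted from the reactant at its lowest located minimum, by 1.3 kcal/mol.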